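In `CC(=O)/[CH:6]=[N+:5](/C)[O-:1].N#CC[N:7]=[CH2:4]>>CC(=O)[C@@H:6]1[N:5](C)[O:1][CH2:4][N:7]1CC#N`, C6-N7 forms, O1-C4 forms, C6-N5 drops to a single bond and N7-C4 drops to a single bond.

The step drawn here, read from left to right, is a 1,3-dipolar cycloaddition of a nitrone to an imine.

What is the molecule on the left, the one with the formal charges? Its C6 carries a hydrogen and an acetyl group and is doubly bonded to N5. That nitrogen also bears a methyl group and O1, and it holds the formal positive charge. O1 holds the formal negative charge.

What is its partner? It is a small neutral imine. C4 is a methylene end, doubly bonded to N7, and N7 bears a cyanomethyl group.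

What stands on the right? There is one neutral molecule, built on a saturated ring of five atoms that runs from C6 through N5, O1 and C4 to N7 and back to C6.

What surrounds each ring atom there? C6 lies between the two ring nitrogens and bears the acetyl group and a hydrogen, and the drawing gives it a defined configuration. C4 is a methylene group between O1 and N7. N5 has three single bonds, to C6, O1 and the methyl carbon. N7 has three single bonds too, to C6, C4 and the cyanomethyl carbon.

All energies are electronic energies in the gas phase; the two levels differ in how the energy is computed, not in the structures: the geometries are those of B3LYP-D3(BJ)/def2-SVP; a reaction energy is the difference between the separate, relaxed molecules of the two sides.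

The reaction energy of this step is -21.1 kcal/mol at B3LYP-D3(BJ)/def2-SVP, -13.4 kcal/mol at B3LYP-D3(BJ)/def2-TZVP: a shift of +7.7 kcal/mol.

Over 73 counted steps of this class, the shift has a median of +7.7 kcal/mol, eight of ten from +6.9 kcal/mol to +9.6 kcal/mol; not among those counted, this step lies inside that span.

As to a further step of the class, its reaction energy at B3LYP-D3(BJ)/def2-SVP plus 7.7 kcal/mol stands for the one at B3LYP-D3(BJ)/def2-TZVP, give or take 1.9 kcal/mol, as far as that span reaches from the median; that margin is on the change of level alone.

Worked on this step, -21.1 kcal/mol plus 7.7 kcal/mol makes -13.4 kcal/mol: the value at B3LYP-D3(BJ)/def2-TZVP, to the tenth; if the 7.7 kcal/mol is left out, the gap comes to 7.7 kcal/mol. B3LYP-D3(BJ)/def2-TZVP puts this step's reaction energy too high: on the same geometries ωB97M-V/def2-TZVP gives -25.3 kcal/mol.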